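`CC(C)(C)[CH2:5][C:2](=O)[CH:1]=[N+:4]=[N-:7]`

C5-C1, C5-C2 and C1-N4 are the bonds you have to make and break in this reaction: `CC(C)(C)[CH2:5][C:2](=O)[CH:1]=[N+:4]=[N-:7]>>CC(C)(C)[CH2:5][CH:1]=[C:2]=O.[N:4]#[N:7]`. The step drawn here, read from left to right, is a Wolff rearrangement. What do you start from? You start from a diazo ketone, `CC(C)(C)[CH2:5][C:2](=O)[CH:1]=[N+:4]=[N-:7]`. Its carbonyl carbon C2 carries the oxygen and is bonded to C5 on one side and to C1 on the other. C5 is a methylene carbon bearing a tert-butyl group. C1 bears one hydrogen and the diazo unit, with the positive formal charge on N4 and the negative one on N7. What do you find on the right? There are two molecules: the ketene `CC(C)(C)[CH2:5][CH:1]=[C:2]=O` and dinitrogen `[N:4]#[N:7]`. Which bond is new? C5-C1 forms: C5 passes from C2 to C1, taking its two hydrogens and its tert-butyl group along. Which bonds are gone? C5-C2 breaks, and C1-N4 breaks, which frees N4 and N7 as a molecule of their own. In the ketene, C2-C1 rises to a double bond, and C2 also keeps its double bond to oxygen. N4-N7, drawn double in the reactant, is a triple bond in dinitrogen, where neither nitrogen bears a formal charge. One set of geometries, optimised at B3LYP-D3(BJ)/def2-SVP, serves both levels; by reaction energy is meant the difference between the separate, relaxed molecules of the two sides; the energies are electronic, in the gas phase. This step's reaction energy reads -22.1 kcal/mol at B3LYP-D3(BJ)/def2-SVP and -28.0 kcal/mol at B3LYP-D3(BJ)/def2-TZVP: a shift of -5.9 kcal/mol. Within the class, over 110 counted steps, the same change of level shifts the reaction energy by -5.9 kcal/mol in the median, by -6.4 kcal/mol to -5.3 kcal/mol in eight of ten; among those counted, this step lies inside that span. Given a further step of the class, take 5.9 kcal/mol off the value at B3LYP-D3(BJ)/def2-SVP, and the result estimates its reaction energy at B3LYP-D3(BJ)/def2-TZVP, with a margin of 0.6 kcal/mol, that span's farthest reach from its median; it is the shift's spread that the margin measures: how near either level comes to the true value is another matter. Worked on this step, -22.1 kcal/mol less 5.9 kcal/mol makes -28.0 kcal/mol: the value at B3LYP-D3(BJ)/def2-TZVP, to the tenth.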